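`CC(C)/[CH:1]=[S+:6]/[O-:3].C[C:9](C)=[CH:7]C(F)F`

The ring to watch is the ring of five reacting atoms at the transition state, C1, S6, O3, C9 and C7, the transition state here being the endo one, in this step: `CC(C)/[CH:1]=[S+:6]/[O-:3].C[C:9](C)=[CH:7]C(F)F>>CC(C)[C@H:1]1[S:6][O:3][C:9](C)(C)[C@H:7]1C(F)F`.

The step drawn here, read from left to right, is a 1,3-dipolar cycloaddition of a sulfine (a thiocarbonyl oxide) to an alkene.

Take the two molecules in turn. The sulfine `CC(C)/[CH:1]=[S+:6]/[O-:3]` supplies three of the reacting atoms, the chain C1, S6, O3. C1 is a carbon with one hydrogen and an isopropyl group on it, and it is drawn double-bonded to S6. S6 carries the formal positive charge, and O3, bonded to S6 alone, carries the formal negative charge. The alkene `C[C:9](C)=[CH:7]C(F)F` supplies the other two reacting atoms, C7 and C9, joined by a drawn double bond. C9 bears two methyl groups and no hydrogen. C7 bears one hydrogen and a difluoromethyl group, so the two fluorines stand on the carbon next to a reacting atom.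

What has to happen can be read off the two sides of the arrow. Two new bonds form: C1-C7 joins the sulfine carbon to the alkene carbon that holds the difluoromethyl group, and O3-C9 joins the oxygen to the alkene carbon that holds the two methyl groups. C1-S6 drops to a single bond, and C7-C9 drops to a single bond. S6-O3 is drawn as a single bond on both sides of the arrow. No bond is drawn as breaking outright, and every atom of both molecules ends up in the one product: two molecules in, one ring out, no by-product.

The product `CC(C)[C@H:1]1[S:6][O:3][C:9](C)(C)[C@H:7]1C(F)F` is a saturated ring of five atoms in which sulfur and oxygen are neighbours, and the formal charges on S6 and O3 are gone. Around that ring, C1 keeps its isopropyl group and its hydrogen, C7 keeps its difluoromethyl group and its hydrogen, and C9 keeps both methyl groups, so the three substituted carbons stand in a row. C1 and C7 are drawn as defined stereocentres in the product.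

A bond's progress is the share made of its change in Wiberg bond order from end to end of the path; the energies, electronic, in the gas phase, at B3LYP-D3(BJ)/def2-SVP, count from the complex of the two partners.

The barrier comes to 15.2 kcal/mol, the reaction energy to -32.3 kcal/mol.

The saddle point in numbers: C1-C7 2.25 Å (bond order 0.38) and O3-C9 2.18 Å (bond order 0.29).

At the saddle point the two forming bonds have come 35% of their way on the mean; its class, 299 steps computed alike, has a median of 37%, with eight of ten from 33% to 39%: this step lies inside that span.

These steps split at their median reaction energy, -30.6 kcal/mol: the more downhill half has its saddle points at a median of 36%, the other half at 38%: in this class the bonds have come less far at the saddle points of the more downhill steps; this step is of the more downhill half.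

Its class beside two others computed alike, in the order of their median reaction energies; each gives that median and the median of how far the bonds have come at the saddle points: a Diels-Alder reaction, 3,848 steps: -34.9 kcal/mol, 35%; this step's class, 299 steps: -30.6 kcal/mol, 37%; a Diels-Alder reaction of an azine with an alkene, 210 steps: -7.0 kcal/mol, 42%.

In this step's class the bonds have come within 4 points of the class's median in eight of ten or more of the steps: so much to allow for on a next step of the class; less far the more downhill that next step is. The def2-SVP basis is too small for the bonds of oxidised sulfur. With the geometries unchanged, a better level, ωB97M-V/def2-TZVP, gives this step a barrier of 22.7 kcal/mol and a reaction energy of -27.4 kcal/mol. At ωB97M-V/def2-TZVP the median reaction energy for this step's class would be about -27 kcal/mol in place of -30.6 kcal/mol. At ωB97M-V/def2-TZVP the median reaction energy for the Diels-Alder reaction of an azine with an alkene would be about -13 kcal/mol in place of -7.0 kcal/mol.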